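In `C[N:2](C)/[C:1](N)=[N:9]\[CH:5](C)N>>C[N:2](C)[CH:5](C)N.N[C:1]#[N:9]`, one bond has to be made and two have to be broken: C5-N2 forms, C5-N9 breaks and N2-C1 breaks. C1-N9 is drawn as a double bond in the reactant and as a triple bond in the product.

Which atoms change partners? The dimethylamino nitrogen N2 starts on C1 and ends on C5, so it changes its carbon. N9 starts between C1 and C5 and remains on C1. C5 keeps its methyl and amino groups, and C1 keeps its amino group.

Where do the geometries come from? The saddle point and the minima on both sides were optimised at B3LYP-D3(BJ)/def2-SVP in gas phase. At that saddle point the reacting atoms C5, N2, C1 and N9 form a ring of four atoms. Every other level here is a single point on those geometries.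

How high is the barrier of this exchange, and how far does the number differ from one level to the next? Energies are given in electronic energy at B3LYP-D3(BJ)/def2-SVP in the gas phase, unless something else is named, and a barrier is counted from the minimum at the reactant end of the path. For this step the calculation finds a barrier in electronic energy above the minimum at the reactant end of the path at B3LYP-D3(BJ)/def2-SVP in the gas phase that comes to 73.0 kcal/mol.

What does M06-2X/def2-TZVP give on the same structures? A single point on them yields a barrier in electronic energy above the minimum at the reactant end of the path at M06-2X/def2-TZVP//B3LYP-D3(BJ)/def2-SVP in the gas phase that comes to 76.8 kcal/mol.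

And ωB97M-V/def2-TZVP? Its single point on those structures gives a barrier in electronic energy above the minimum at the reactant end of the path at ωB97M-V/def2-TZVP//B3LYP-D3(BJ)/def2-SVP in the gas phase that comes to 75.4 kcal/mol.

What separates the two ends of the path? The optimised minima stand apart by a 9.1 kcal/mol reaction energy in electronic energy between the minima at the two ends of the path at B3LYP-D3(BJ)/def2-SVP in the gas phase. The first single point gives a 7.4 kcal/mol reaction energy in electronic energy between the minima at the two ends of the path at M06-2X/def2-TZVP//B3LYP-D3(BJ)/def2-SVP in the gas phase. The second gives a 7.8 kcal/mol reaction energy in electronic energy between the minima at the two ends of the path at ωB97M-V/def2-TZVP//B3LYP-D3(BJ)/def2-SVP in the gas phase.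

How large is the gap between each single-point barrier and the barrier of the optimisation level? Set against B3LYP-D3(BJ)/def2-SVP, M06-2X/def2-TZVP//B3LYP-D3(BJ)/def2-SVP raises the barrier, counted from the minimum at the reactant end of the path, by 3.7 kcal/mol, both in electronic energy in the gas phase. For the remaining level the answer runs the same way in form: set against B3LYP-D3(BJ)/def2-SVP, ωB97M-V/def2-TZVP//B3LYP-D3(BJ)/def2-SVP raises the barrier, counted from the minimum at the reactant end of the path, by 2.4 kcal/mol, both in electronic energy in the gas phase.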